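In `COc1ccccc1[C:2]([CH2:8][O:9][CH:6]=[CH2:5])=[CH2:7]>>COc1ccccc1[C:2](=[CH2:8])[CH2:7][CH2:5][CH:6]=[O:9]`, the atom C2 carries an aryl ring whose methoxy group stands on the ring carbon next to the point of attachment. C2 also holds the terminal methylene C7 by a double bond and the methylene C8 by a single bond, and C8 is linked to the ether oxygen O9. On the far side of O9 sits a vinyl group, with C6 bound to the oxygen and C5 as its terminal methylene. The open ends of this chain are C5 and C7, and the drawn product joins them: C5-C7 forms and O9-C8 breaks. The remaining drawn changes lie along the same chain. C6-O9 rises to a double bond, which makes the aldehyde group of the product, and C5-C6 drops to a single bond. C8-C2 rises to a double bond, and C2-C7 drops to a single bond. The aryl ring stays on C2 on both sides of the arrow.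

As drawn, from left to right, this step is a Claisen-type [3,3]-sigmatropic rearrangement of an allyl vinyl or allyl aryl ether, sulfide or amine.

The saddle point and the minima on both sides were optimised at B3LYP-D3(BJ)/def2-SVP. At the saddle point, the reacting atoms form a ring of six atoms, in the chair form. How high is the barrier, what reaction energy belongs to the step, and what do other levels give on the same geometries?

Here the level is B3LYP-D3(BJ)/def2-SVP in the gas phase, energies are told in electronic energy and a barrier is measured from the reactant at its lowest located minimum, save where something else is named. The calculation gives a barrier that comes to 26.9 kcal/mol in electronic energy above the reactant at its lowest located minimum at B3LYP-D3(BJ)/def2-SVP in the gas phase. For the whole step, it has a reaction energy that comes to -17.0 kcal/mol in electronic energy between the reactant and the product, each at its lowest located minimum at B3LYP-D3(BJ)/def2-SVP in the gas phase.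

The first single point changes the basis set alone. It yields a barrier that comes to 25.7 kcal/mol in electronic energy above the reactant at its lowest located minimum at B3LYP-D3(BJ)/def2-TZVP//B3LYP-D3(BJ)/def2-SVP in the gas phase. The reaction comes out with a reaction energy that comes to -16.7 kcal/mol in electronic energy between the reactant and the product, each at its lowest located minimum at B3LYP-D3(BJ)/def2-TZVP//B3LYP-D3(BJ)/def2-SVP in the gas phase. In electronic energy in the gas phase, the change from B3LYP-D3(BJ)/def2-SVP to B3LYP-D3(BJ)/def2-TZVP//B3LYP-D3(BJ)/def2-SVP lowers the barrier, counted from the reactant at its lowest located minimum, by 1.2 kcal/mol.

The next single point brings a new functional and a new basis set at once. On the same geometries stands a barrier that comes to 31.6 kcal/mol in electronic energy above the reactant at its lowest located minimum at M06-2X/6-311+G(d,p)//B3LYP-D3(BJ)/def2-SVP in the gas phase. For the whole step, this single point has a reaction energy that comes to -16.9 kcal/mol in electronic energy between the reactant and the product, each at its lowest located minimum at M06-2X/6-311+G(d,p)//B3LYP-D3(BJ)/def2-SVP in the gas phase. In electronic energy in the gas phase, the change from B3LYP-D3(BJ)/def2-SVP to M06-2X/6-311+G(d,p)//B3LYP-D3(BJ)/def2-SVP raises the barrier, counted from the reactant at its lowest located minimum, by 4.7 kcal/mol.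

The last single point returns to the basis set of the first and brings a third functional. Its result for the saddle point is a barrier that comes to 31.7 kcal/mol in electronic energy above the reactant at its lowest located minimum at ωB97M-V/def2-TZVP//B3LYP-D3(BJ)/def2-SVP in the gas phase. The step as a whole then carries a reaction energy that comes to -17.6 kcal/mol in electronic energy between the reactant and the product, each at its lowest located minimum at ωB97M-V/def2-TZVP//B3LYP-D3(BJ)/def2-SVP in the gas phase. In electronic energy in the gas phase, the change from B3LYP-D3(BJ)/def2-SVP to ωB97M-V/def2-TZVP//B3LYP-D3(BJ)/def2-SVP raises the barrier, counted from the reactant at its lowest located minimum, by 4.8 kcal/mol.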